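`C[C:7]([CH:4]=[CH2:1])=[CH2:2].CC(C)C(=O)[CH:6]=[CH2:3]`

Student: How high is the barrier of this step, when one saddle point seems to come with several numbers?

Tutor: Begin with the ring of six atoms in which the bonds change: C1, C4, C7, C2, C3 and C6. The step as drawn runs `C[C:7]([CH:4]=[CH2:1])=[CH2:2].CC(C)C(=O)[CH:6]=[CH2:3]>>CC(C)C(=O)[C@@H:6]1[CH2:1][CH:4]=[C:7](C)[CH2:2][CH2:3]1`. The step drawn here, read from left to right, is a Diels-Alder reaction.

Read the left side atom by atom. One molecule holds a chain of four carbons, C1, C4, C7 and C2, with double bonds C1-C4 and C7-C2, and a methyl group on C7. The other molecule holds the double bond C6-C3, and C6 carries a carbonyl group whose carbon bears an isopropyl group. Now read the right side. C1-C6 forms and C2-C3 forms. C4-C7 rises to a double bond. C1-C4 drops to a single bond, C7-C2 drops to a single bond, and C6-C3 drops to a single bond. The transition state is endo, with the carbonyl group on C6 s-cis to the C6-C3 double bond.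

So how high does the saddle point stand above the separated molecules? And what becomes of that height as each kind of energy takes in a further term?

Unless the sentence names something else, read every energy as electronic energy at ωB97M-V/def2-TZVP on geometries from B3LYP-D3(BJ)/def2-SVP in the gas phase and every barrier as measured from the separated molecules. The calculation arrives at a barrier of 14.6 kcal/mol at ωB97M-V/def2-TZVP//B3LYP-D3(BJ)/def2-SVP in the gas phase, in electronic energy, above the separated molecules. Take that as the starting point of our walk through the kinds of energy.

Zero-point energy comes in next, and the saddle point now carries a barrier of 16.2 kcal/mol at ωB97M-V/def2-TZVP//B3LYP-D3(BJ)/def2-SVP in the gas phase, in electronic energy with zero-point energy, above the separated molecules. Enthalpy is the following kind, with a barrier of 15.5 kcal/mol at ωB97M-V/def2-TZVP//B3LYP-D3(BJ)/def2-SVP in the gas phase, in enthalpy, above the separated molecules. Going from electronic energy to enthalpy at B3LYP-D3(BJ)/def2-SVP in the gas phase moves the barrier, counted from the separated molecules, by 0.9 kcal/mol: the two values count as about the same.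

Free energy comes next, and here the saddle point stands at a barrier of 29.3 kcal/mol at ωB97M-V/def2-TZVP//B3LYP-D3(BJ)/def2-SVP in the gas phase, in free energy (harmonic, 1 atm), above the separated molecules. Going from electronic energy to free energy (harmonic, 1 atm) at B3LYP-D3(BJ)/def2-SVP in the gas phase raises the barrier, counted from the separated molecules, by 14.7 kcal/mol. Now take the treatment of the low modes, which brings a barrier of 30.0 kcal/mol at ωB97M-V/def2-TZVP//B3LYP-D3(BJ)/def2-SVP in the gas phase, in free energy (low modes after Grimme, 1 atm), above the separated molecules.

One choice remains. The standard state of a free energy for dissolved molecules is a fixed reference concentration at which every species is taken to stand, in place of the fixed reference pressure used for a gas. On that reference, the harmonic treatment gives a barrier of 27.5 kcal/mol at ωB97M-V/def2-TZVP//B3LYP-D3(BJ)/def2-SVP in the gas phase, in free energy (harmonic, 1 M), above the separated molecules. The treatment of the low modes then gives a barrier of 28.1 kcal/mol at ωB97M-V/def2-TZVP//B3LYP-D3(BJ)/def2-SVP in the gas phase, in free energy (low modes after Grimme, 1 M), above the separated molecules.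

Each of these figures describes one and the same saddle point. Where does the step lead?

The step ends with a -39.5 kcal/mol reaction energy at ωB97M-V/def2-TZVP//B3LYP-D3(BJ)/def2-SVP in the gas phase, in electronic energy, between the minima at the two ends of the path. The same path carries a -37.2 kcal/mol reaction energy at B3LYP-D3(BJ)/def2-SVP in the gas phase, in electronic energy, between the minima at the two ends of the path.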